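I start with the ring of reacting atoms in `C[C:1]1=[N+:7]([O-:2])CCC1.CO[C:3](C)=[CH2:4]>>CO[C@:3]1(C)[C@:1]2(C)CCC[N:7]2[O:2][CH2:4]1`: at the saddle point it holds five atoms, C1, N7, O2, C4 and C3. As drawn, from left to right, this step is a 1,3-dipolar cycloaddition of a nitrone to an alkene.

Now I read the drawing. C1 carries a methyl group and is double-bonded to N7. N7 bears the formal positive charge and O2 the formal negative charge. C3 carries a methoxy group and a methyl group, and C4 is the methylene end. Two bonds form: C1-C3 and O2-C4. C1-N7 drops to a single bond. C3-C4 drops to a single bond.

The saddle point and the minima on both sides were optimised at B3LYP-D3(BJ)/def2-SVP, and I hold on to those structures. Every other level is a single point on them. How high is the barrier? What is the reaction energy? How far do these numbers differ from level to level?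

Unless something else is named, barriers are counted from the separated molecules and given in electronic energy, in the gas phase, at B3LYP-D3(BJ)/def2-SVP. The calculation gives an 18.3 kcal/mol barrier at B3LYP-D3(BJ)/def2-SVP in the gas phase, in electronic energy, above the separated molecules. For the step as a whole I note a reaction energy of -15.0 kcal/mol at B3LYP-D3(BJ)/def2-SVP in the gas phase, in electronic energy, between the separate, relaxed molecules of the two sides.

I keep the first part of the level's name and change the basis set. On the same geometries I get an 18.5 kcal/mol barrier at B3LYP-D3(BJ)/6-31G(d)//B3LYP-D3(BJ)/def2-SVP in the gas phase, in electronic energy, above the separated molecules. Beside it I write a reaction energy of -16.7 kcal/mol at B3LYP-D3(BJ)/6-31G(d)//B3LYP-D3(BJ)/def2-SVP in the gas phase, in electronic energy, between the separate, relaxed molecules of the two sides. Set against B3LYP-D3(BJ)/def2-SVP, B3LYP-D3(BJ)/6-31G(d)//B3LYP-D3(BJ)/def2-SVP moves the barrier, counted from the separated molecules, by 0.2 kcal/mol: the two values count as about the same; both barriers are in electronic energy in the gas phase.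

Now I change the first part of the name and go back to the basis set I began with. Here I get a 17.9 kcal/mol barrier at PBE0-D3(BJ)/def2-SVP//B3LYP-D3(BJ)/def2-SVP in the gas phase, in electronic energy, above the separated molecules. The two sides of the step stand at a reaction energy of -20.6 kcal/mol at PBE0-D3(BJ)/def2-SVP//B3LYP-D3(BJ)/def2-SVP in the gas phase, in electronic energy, between the separate, relaxed molecules of the two sides. Set against B3LYP-D3(BJ)/def2-SVP, PBE0-D3(BJ)/def2-SVP//B3LYP-D3(BJ)/def2-SVP moves the barrier, counted from the separated molecules, by 0.4 kcal/mol: the two values count as about the same; both barriers are in electronic energy in the gas phase.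

I hold that name and change the basis set again. On those geometries I now find a 24.0 kcal/mol barrier at PBE0-D3(BJ)/def2-TZVP//B3LYP-D3(BJ)/def2-SVP in the gas phase, in electronic energy, above the separated molecules. I put down a reaction energy of -14.8 kcal/mol at PBE0-D3(BJ)/def2-TZVP//B3LYP-D3(BJ)/def2-SVP in the gas phase, in electronic energy, between the separate, relaxed molecules of the two sides next to it. Set against B3LYP-D3(BJ)/def2-SVP, PBE0-D3(BJ)/def2-TZVP//B3LYP-D3(BJ)/def2-SVP raises the barrier, counted from the separated molecules, by 5.7 kcal/mol; both barriers are in electronic energy in the gas phase.

Two levels remain, each with its own name and its own basis set. I take them one at a time. The first brings a 22.1 kcal/mol barrier at M06-2X/6-311+G(d,p)//B3LYP-D3(BJ)/def2-SVP in the gas phase, in electronic energy, above the separated molecules. For the whole step it brings a reaction energy of -21.3 kcal/mol at M06-2X/6-311+G(d,p)//B3LYP-D3(BJ)/def2-SVP in the gas phase, in electronic energy, between the separate, relaxed molecules of the two sides. Set against B3LYP-D3(BJ)/def2-SVP, M06-2X/6-311+G(d,p)//B3LYP-D3(BJ)/def2-SVP raises the barrier, counted from the separated molecules, by 3.8 kcal/mol; both barriers are in electronic energy in the gas phase.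

The last level on the same geometries gives me a 23.8 kcal/mol barrier at ωB97M-V/def2-TZVP//B3LYP-D3(BJ)/def2-SVP in the gas phase, in electronic energy, above the separated molecules. I add a reaction energy of -20.3 kcal/mol at ωB97M-V/def2-TZVP//B3LYP-D3(BJ)/def2-SVP in the gas phase, in electronic energy, between the separate, relaxed molecules of the two sides. Set against B3LYP-D3(BJ)/def2-SVP, ωB97M-V/def2-TZVP//B3LYP-D3(BJ)/def2-SVP raises the barrier, counted from the separated molecules, by 5.5 kcal/mol; both barriers are in electronic energy in the gas phase.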